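Groups first, in `N[c:7]1[cH:4][c:6](O)[nH:2][cH:9]1>>N[C:7]1=[CH:4][C:6]2(O)[CH:9]1[NH:2]2`: C6 carries a hydroxyl group and sits next to the ring nitrogen N2, which carries a hydrogen, while C7 carries an amino group and C4 and C9, on either side of it, carry one hydrogen each. The bonds that change in this step: a carbon-carbon bond forms, an aromatic carbon-carbon bond becomes a double bond, two aromatic carbon-carbon bonds become single bonds and two aromatic carbon-nitrogen bonds become single bonds; the members of its class, steps that start from one molecule, drawn from two public data sets and recomputed here, share this pattern. The sorting looks at the changing bonds and at which of them share an atom, at nothing beyond in the molecule; the members hold up to 9 non-hydrogen atoms. The reactant is a pyrrole, an aromatic five-membered ring of four carbons and N2, with C6 and C9 as the two carbons bonded to N2. As drawn, C6 and C9 have no bond between them. In this step one molecule closes on itself: C6-C9 forms across the ring. C7-C4 rises to a double bond. C6-C4, N2-C6 and C7-C9 each drop to a single bond. The product has two rings sharing C6-C9: a three-membered ring of N2, C6 and C9, and a four-membered ring of C4, C6, C7 and C9 with C7-C4 as its double bond. C6 and C9, the two atoms shared by both rings, are now saturated: C6 bears the hydroxyl group, C9 a hydrogen. The amino group stands on C7, one end of the double bond, and C4, the other end, bears a hydrogen. In this class one molecule passes through the saddle point; level, geometries and harmonic frequencies: B3LYP-D3(BJ)/def2-SVP; an ideal gas, 298.15 K, 1 atm; barriers count from the minimum at the reactant end of the path. Three terms lead from the electronic barrier to the free energy of activation: zero-point energy, thermal enthalpy, and minus the temperature times the entropy, each as a change. In free energy the barrier of this step reads 86.8 kcal/mol, in electronic energy 88.8 kcal/mol: they differ by the correction, -2.0 kcal/mol. Over 58 counted steps of the class: a median correction of -1.8 kcal/mol, -2.8 kcal/mol to -0.9 kcal/mol for four in five; this step's correction lies inside that range. With only the electronic barrier of a further step in hand: take off 1.8 kcal/mol, keep 1.0 kcal/mol as margin; at least four of five counted steps lay inside. Checked on this step itself: 87.0 kcal/mol from the rule, 86.8 kcal/mol from the calculation, a distance of 0.2 kcal/mol, inside the margin.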